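`C[c:4]1[c:3](N)o[cH:6][c:7]1N`

Question: what does exchanging the methyl group on C3 for an amino group do to the ring closure of a substituted furan to its bicyclic valence isomer?

Both reactions share the same skeleton and the same events. In each reactant a five-membered ring holds one oxygen and four carbons; C4 bears a methyl group, C7 bears an amino group, and C6 bears a hydrogen. In each case C3 and C6, the two carbons that flank the ring oxygen, are joined across the ring, and C3-C6 forms. The product then contains a three-membered ring of C3, C6 and oxygen, fused to a four-membered ring of C3, C4, C7 and C6. As drawn, C3-C4 drops to a single bond, C7-C4 rises to a double bond, and C7-C6 drops to a single bond.

The one change is the group on C3. The amino member is `C[c:4]1[c:3](N)o[cH:6][c:7]1N>>C[C:4]1=[C:7](N)[C@H:6]2O[C@:3]21N`, starting from `Cc1c(N)coc1N`; the methyl member is `C[c:3]1o[cH:6][c:7](N)[c:4]1C>>C[C:3]12O[CH:6]1[C:7](N)=[C:4]2C`, starting from `Cc1occ(N)c1C`. The varied group therefore sits directly on an atom that gains a bond. Three things are open. How high is each barrier? How far has the new bond come at each transition state? What charge sits on its two ends?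

For the convention, energies are given in electronic energy at ωB97M-V/def2-TZVP//B3LYP-D3(BJ)/def2-SVP in the gas phase, unless something else is named, and a barrier is counted from the minimum at the reactant end of the path. On the barrier, from the methyl member to the amino member the barrier in electronic energy above the minimum at the reactant end of the path at ωB97M-V/def2-TZVP//B3LYP-D3(BJ)/def2-SVP in the gas phase goes down by 15.2 kcal/mol, from 91.2 kcal/mol to 76.0 kcal/mol.

Now the transition states. For what follows, bond orders are Wiberg bond orders in the IAO basis and charges are IAO charges, at B3LYP-D3(BJ)/def2-SVP. The varied group stands on C3. The bond to ask about is C3-C6, and here the share of its change in bond order that C3-C6 has made at the transition state of the amino member, 48%, is larger than that at the transition state of the methyl member, 40%. As to the place of the saddle point on the path, the transition state is central in both members.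

Next come the charges on the two ends of the new bond. C3 carries the varied group, and the computed charges show that the charge on C3 at the transition state of the amino member, 0.41 e, is more positive than that at the transition state of the methyl member, 0.36 e. C6 carries a hydrogen in both members, and there the charge on C6 at the transition state of the methyl member, -0.27 e, and that at the transition state of the amino member, -0.25 e, are about the same.

Where does the step end? In the calculation, the reaction energy in electronic energy between the minima at the two ends of the path at ωB97M-V/def2-TZVP//B3LYP-D3(BJ)/def2-SVP in the gas phase for the methyl member, 56.4 kcal/mol, and that for the amino member, 57.0 kcal/mol, are about the same.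

The barriers at the level of the geometries remain. The amino member has a barrier of 77.7 kcal/mol in electronic energy above the minimum at the reactant end of the path at B3LYP-D3(BJ)/def2-SVP in the gas phase for the amino member. The methyl member has a barrier of 93.2 kcal/mol in electronic energy above the minimum at the reactant end of the path at B3LYP-D3(BJ)/def2-SVP in the gas phase for the methyl member.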